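`C[N+:4](=[CH2:8])[C-:10](C1OCCO1)[CH:9]=[C:2](C)[CH3:7]`

How much of the journey of H7 from C7 to C8 is done at the top of the barrier?

The step as drawn is `C[N+:4](=[CH2:8])[C-:10](C1OCCO1)[CH:9]=[C:2](C)[CH3:7]>>C[N:4]([CH3:8])/[C:10](C1OCCO1)=[CH:9]\[C:2](C)=[CH2:7]`. As drawn, from left to right, this step is a [1,6] shift of hydrogen from a methyl group, cis to the dipole on the far carbon of the vinyl group, to the methylene end of a vinyl azomethine ylide, giving an N-methyl-1-aminodiene.

One bond forms, H7-C8, and one breaks, H7-C7. In the drawing, C7-C2 rises to a double bond and C9-C10 rises to a double bond, while C2-C9 drops to a single bond and N4-C8 drops to a single bond. What stands around these atoms? C7 is a methyl carbon on C2, which also bears a second methyl group and is double-bonded to C9. C10 bears the formal negative charge and the ring with two oxygens. N4 bears the formal positive charge and a methyl group, and it is double-bonded to C8, a methylene carbon.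

What has to be known is where H7 stands at the saddle point. The reference lengths are H7-C7 measuring 1.12 Å at the reactant end of the path and H7-C8 measuring 1.11 Å at the product end of the path. The optimised structure at the top has 1.50 Å for H7-C8 and 1.29 Å for H7-C7 at the transition state.

Lengths of two separate bonds need a common scale. For that, by bond order is meant the Wiberg bond order in the IAO basis, by charge the IAO charge, at B3LYP-D3(BJ)/def2-SVP. How far has each bond come? H7-C8 stands at 37% of its change in bond order at the transition state, and H7-C7 stands at 38% of its change in bond order. Is either one in front? At the transition state, H7-C7 and H7-C8 are about equally far along. The carbon chain at that point shows a C7-C2 bond order of 1.28 at the transition state, a C9-C10 bond order of 1.37 and a C2-C9 bond order of 1.45.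

Does H7 take on charge in transit? The calculation assigns 0.13 e on H7 at the reactant end of the path and 0.13 e on H7 at the transition state.

Where, then, does this saddle point lie between the two ends? This is an early transition state, and the path runs in one stage.

How high is the climb? Here energies are given in electronic energy at ωB97M-V/def2-TZVP//B3LYP-D3(BJ)/def2-SVP in the gas phase and a barrier is counted from the reactant at its lowest located minimum, unless something else is named. The calculation puts the step at a 9.9 kcal/mol barrier at ωB97M-V/def2-TZVP//B3LYP-D3(BJ)/def2-SVP in the gas phase, in electronic energy, above the reactant at its lowest located minimum.

Does a surrounding medium alter the climb? At B3LYP-D3(BJ)/def2-SVP, in electronic energy, the SMD (solvation model based on density) continuum model of acetonitrile in place of the gas phase moves the barrier, counted from the reactant at its lowest located minimum, by 0.3 kcal/mol: the two values count as about the same.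

Where does the step end? It closes with a -21.7 kcal/mol reaction energy at ωB97M-V/def2-TZVP//B3LYP-D3(BJ)/def2-SVP in the gas phase, in electronic energy, between the reactant and the product, each at its lowest located minimum.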